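On one side stands `[H]/N=[CH:4]/C`, an imine of two carbons: its carbon C4 carries a hydrogen, H4, a methyl group and a double bond to a nitrogen, and that nitrogen carries a hydrogen of its own. On the other side stands `C#C[C:5](C)=[O:6]`, a ketone of four carbons: its carbonyl carbon C5 is double-bonded to the oxygen O6 and carries a methyl group and an ethynyl group, and the triple bond of that ethynyl group ends in a hydrogen. The step as drawn is `[H]/N=[CH:4]/C.C#C[C:5](C)=[O:6]>>[H]/N=[C:4](/C)[C:5](C)(C#C)[OH:6]`. The steps of its class are taken from two public data sets and computed anew: those in which the same pattern of bonds between the same elements forms, breaks and changes in order. The two molecules are the whole of the drawing, with no other reagent and no catalyst on either side. The carbon-nitrogen double bond and the carbon-carbon triple bond stand on both sides as drawn, and the two methyl groups stay where they are. Two bonds form in this step and one breaks. C5-C4 forms, a new carbon-carbon bond that joins the imine carbon to the ketone carbon. C4-H4 breaks, and O6-H4 forms, so the hydrogen that stood on the imine carbon ends on the ketone oxygen. C5-O6 drops to a single bond. At the saddle point the reacting atoms form a ring of four atoms: C4, H4, O6 and C5. In the product `[H]/N=[C:4](/C)[C:5](C)(C#C)[OH:6]`, C4 bears C5 in place of H4, and C5 bears a hydroxyl group along with its methyl and ethynyl groups and the new bond to C4. Both barriers are electronic energies in the gas phase, counted from the separated molecules, on geometries from B3LYP-D3(BJ)/def2-SVP. +1.4 kcal/mol: by so much this step's barrier moves from M06-2X/def2-TZVP, 76.4 kcal/mol, to ωB97M-V/def2-TZVP, 77.8 kcal/mol. Among the 89 steps of its class computed alike the median move is +0.6 kcal/mol; between -0.9 kcal/mol and +1.2 kcal/mol lie eight of ten: this step lies over the upper end of that span. The barrier at M06-2X/def2-TZVP with the class's median added came within 1.5 kcal/mol of the barrier at ωB97M-V/def2-TZVP in eight of ten or more of these steps: allow for as much on a next step of the class. For this step too the sum came within the allowance: 77.0 kcal/mol, 0.8 kcal/mol from its barrier at ωB97M-V/def2-TZVP; that allowance is the span's longer side: a step can lie beyond the nearer end of the span and within the allowance; without the median added the miss is 1.4 kcal/mol; this step is one of the 89 steps counted.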